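We start at the reactant end of the path, before any bond has started to change, with the step as drawn: `[BH3-:8][NH3+:5].CC/[CH:9]=[N:2]/C>>[BH2:8][NH2:5].CC[CH2:9][NH:2]C`. As drawn, from left to right, this step is a transfer of two hydrogens from an amine borane to an imine.

The amine borane is two atoms, B8 and N5, joined to each other, with three hydrogens on each. As drawn, B8 carries the formal negative charge and N5 the formal positive one. Of those six hydrogens, two take part in this step: H8 on B8 and H5 on N5. The other four stay where they are, two on B8 and two on N5. No carbon group sits on either of these atoms.

The imine is a short open chain with no formal charge. Its carbon, C9, holds a double bond to N2. C9 bears an ethyl group and one hydrogen, and the methylene end of that ethyl group is the carbon next to C9. N2 bears a methyl group and has no hydrogen of its own. Each end of that double bond receives one hydrogen in this step.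

Now the bonds, following each hydrogen in turn. H8 goes from boron to carbon: B8-H8 breaks and H8-C9 forms. H5 goes from one nitrogen to the other: H5-N5 breaks and H5-N2 forms. That makes two bonds that form and two that break, all in the same step, and each of the four is a bond to a hydrogen passing between the two molecules. C9-N2 drops to a single bond.

The product end holds two new molecules. In `[BH2:8][NH2:5]`, B8 and N5 are still joined, each holds two hydrogens, and the formal charges of the drawing are gone. In the amine `CC[CH2:9][NH:2]C`, C9 holds two hydrogens, its ethyl group and N2, while N2 holds the former H5, its methyl group and C9. The bonds within the ethyl and methyl groups stay as drawn from one end of the path to the other.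

Energies are electronic, at B3LYP-D3(BJ)/def2-SVP in the gas phase, counted from the complex of the two partners; how far a bond has come means the share made of its change in Wiberg bond order between the path's two ends. 17.8 kcal/mol is the barrier, -18.2 kcal/mol the reaction energy. The saddle point has H5-N2 at 1.32 Å (bond order 0.42), H8-C9 at 1.59 Å (bond order 0.28), H5-N5 at 1.27 Å (bond order 0.48) and B8-H8 at 1.33 Å (bond order 0.65). On the mean the four forming and breaking bonds have come 36% of their way at the saddle point; the 36 steps of its class computed alike show a median of 38%, eight of ten between 36% and 41%: this step lies at the lower edge of that span. Of these steps the half with a reaction energy of -19.1 kcal/mol or under has its saddle points at a median of 38%, the other half at 38%: in this class the two halves do not part clearly; this step is of the less downhill half. Its class beside two others computed alike, in the order of their median reaction energies; each gives that median and the median of how far the bonds have come at the saddle points: a 1,3-dipolar cycloaddition of an azomethine imine to an alkene, 120 steps: -37.5 kcal/mol, 31%; this step's class, 36 steps: -19.1 kcal/mol, 38%; a cheletropic loss of sulfur dioxide from a 3-sulfolene to a diene, 408 steps: +1.1 kcal/mol, 54%. At the more reliable ωB97M-V/def2-TZVP the median reaction energy for the cheletropic loss of sulfur dioxide from a 3-sulfolene to a diene would be about +14 kcal/mol in place of +1.1 kcal/mol.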